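I start with the reactant, `[CH2:4]=[C:5](/[CH:1]=[CH:3]\[CH3:2])COC`. C5 carries the methoxymethyl group and a double bond out to the methylene C4. C5 is also joined to C1. C1 is doubly bonded to C3, and C3 carries the methyl carbon C2, drawn cis. H2 sits on C2.

Now the product, `[CH2:2]=[CH:3]/[CH:1]=[C:5](\[CH3:4])COC`. The former H2 is on C4, which has become a methyl group. C2 is now a terminal methylene. So I can list the changes. H2-C2 breaks. H2-C4 forms. C2-C3 rises to a double bond. C1-C5 rises to a double bond. C3-C1 drops to a single bond. C5-C4 drops to a single bond. One hydrogen moves from one end of the five-carbon chain to the other, and both double bonds shift by one place.

What would one expect before any number? The forecaster reasoned that the hydrogen would be shared between the two end carbons in a cyclic arrangement. It reasoned that the whole conjugated chain would have to bend and the bond to hydrogen would have to be partly given up, so the climb should cost what such shifts commonly cost. The forecaster thought the methoxymethyl group would do little for the saddle point, so the barrier should stay near that of the unsubstituted parent. For the reaction energy, the forecaster argued that the product should profit from an alkene with more substituents, but that it would pay with a terminal methylene. It expected the product to come out slightly below the reactant.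

Now I need an energy, and a convention comes with it: unless something else is named, an energy here is an electronic energy at ωB97M-V/def2-TZVP on geometries from B3LYP-D3(BJ)/def2-SVP in the gas phase, and a barrier is counted from the reactant at its lowest located minimum. The saddle point then stands at a barrier in electronic energy above the reactant at its lowest located minimum at ωB97M-V/def2-TZVP//B3LYP-D3(BJ)/def2-SVP in the gas phase that comes to 36.3 kcal/mol. On the height of the climb, the blind forecast of 33.0 kcal/mol for the barrier in electronic energy above the reactant at its lowest located minimum at ωB97M-V/def2-TZVP//B3LYP-D3(BJ)/def2-SVP in the gas phase lies 3.3 kcal/mol under the calculated value. The blind forecast of -2.0 kcal/mol for the reaction energy in electronic energy between the separate, relaxed molecules of the two sides at ωB97M-V/def2-TZVP//B3LYP-D3(BJ)/def2-SVP in the gas phase lies 1.6 kcal/mol over the calculated value and counts as a hit.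

I commit to that number and change the kind of energy, one step at a time. Vibrations enter: going from electronic energy to electronic energy with zero-point energy at B3LYP-D3(BJ)/def2-SVP in the gas phase lowers the barrier, counted from the reactant at its lowest located minimum, by 3.0 kcal/mol. Next the thermal terms: going from electronic energy to enthalpy at B3LYP-D3(BJ)/def2-SVP in the gas phase lowers the barrier, counted from the reactant at its lowest located minimum, by 3.7 kcal/mol. With the free energy I arrive at a barrier in free energy (harmonic, 1 atm) above the reactant at its lowest located minimum at ωB97M-V/def2-TZVP//B3LYP-D3(BJ)/def2-SVP in the gas phase that comes to 34.1 kcal/mol. Treating the low modes differently leaves me with a barrier in free energy (low modes after Grimme, 1 atm) above the reactant at its lowest located minimum at ωB97M-V/def2-TZVP//B3LYP-D3(BJ)/def2-SVP in the gas phase that comes to 34.0 kcal/mol. Then the standard state. For a dissolved species it is a fixed concentration of one mole per litre, in place of a fixed gas pressure. On that footing I read a barrier in free energy (harmonic, 1 M) above the reactant at its lowest located minimum at ωB97M-V/def2-TZVP//B3LYP-D3(BJ)/def2-SVP in the gas phase that comes to 34.1 kcal/mol.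

One question remains: from where do I count? Counting from the other starting point yields a barrier in electronic energy above the minimum at the reactant end of the path at ωB97M-V/def2-TZVP//B3LYP-D3(BJ)/def2-SVP in the gas phase that comes to 36.5 kcal/mol.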